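Notes on this step. Reactant end of the path, where every bond is still as drawn on the left side of the reaction: `Cl[C:9]#[N+:5][O-:3].CCOC(=O)[C:7]#[CH:8]>>CCOC(=O)[c:7]1[c:9](Cl)[n:5][o:3][cH:8]1`. The step drawn here, read from left to right, is a 1,3-dipolar cycloaddition of a nitrile oxide to an alkyne.

Take the left side one molecule at a time. In `Cl[C:9]#[N+:5][O-:3]` a chlorine is bonded to C9, C9 is triple-bonded to N5, and N5 carries O3; the formal charges are plus on N5 and minus on O3. In `CCOC(=O)[C:7]#[CH:8]` C7 and C8 share the triple bond, C7 carries the ethyl ester group and C8 carries the terminal hydrogen.

Now the right side, `CCOC(=O)[c:7]1[c:9](Cl)[n:5][o:3][cH:8]1`. Walking round its ring gives C7, C9, N5, O3, C8 and back to C7, so this is a ring of five atoms: three carbons, one nitrogen and one oxygen. Chlorine is still on C9, the ester group still on C7, hydrogen still on C8, and the ring as drawn carries no formal charges. No atom leaves.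

Comparing the two sides, two bonds form: C9-C7 and O3-C8. C9 and O3 are the two ends of the chain C9, N5, O3; C7 and C8 are the two carbons of the triple bond. C9-N5 and C7-C8 are triple bonds on the left and ring bonds on the right.

The energies need a common footing. Unless the sentence names something else, read every energy as electronic energy at B3LYP-D3(BJ)/def2-SVP in the gas phase and every barrier as measured from the complex of the two partners. For the bonds, by bond order is meant the Wiberg bond order in the IAO basis.

Start with the two pairs of atoms that end up joined, C9 with C7 and O3 with C8. 1% of the way along the stretch of the path in which the bonds change, the electronic energy at B3LYP-D3(BJ)/def2-SVP in the gas phase lies 6.2 kcal/mol above the complex of the two partners; C9-C7 measures 2.61 Å (bond order 0.06), O3-C8 measures 2.49 Å (0.08).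

Where does the transition state lie? The transition state is reached at 23% of the stretch of the path in which the bonds change. How high is it? The calculation gives a 9.6 kcal/mol barrier at B3LYP-D3(BJ)/def2-SVP in the gas phase, in electronic energy, above the complex of the two partners. Beside it stands a 12.0 kcal/mol barrier at ωB97M-V/def2-TZVP//B3LYP-D3(BJ)/def2-SVP in the gas phase, in electronic energy, above the complex of the two partners. How far have the two forming bonds come at that point? At the transition state the two forming bonds stand, on average, at 17% of their change in bond order; under 40% counts as early and over 60% as late, so it is early; the per cent of the stretch measures something else, the place on the way. Along the path the bonds change in one stage.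

Back to the same two pairs, C9 with C7 and O3 with C8. 77% of the way along the stretch of the path in which the bonds change, the electronic energy at B3LYP-D3(BJ)/def2-SVP in the gas phase lies 42.6 kcal/mol below the complex of the two partners; C9-C7 measures 1.64 Å (bond order 0.97), O3-C8 measures 1.72 Å (0.87).

The path goes on beyond the point at 77% of that stretch: the energy there is still 46.7 kcal/mol above the minimum at the product end of the path. For the whole step the calculation gives a -89.3 kcal/mol reaction energy at B3LYP-D3(BJ)/def2-SVP in the gas phase, in electronic energy, between the minima at the two ends of the path.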